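The forecaster thought at once of a thermal shift of an alkyl group across a three-carbon frame. The reactant `C[CH2:8][C:9](=O)[C:2](O)=[C:1](C)C` carries an ethyl group on its carbonyl carbon C9, a hydroxyl group on C2, and two methyl groups on C1. In the product `C[CH2:8][C:1](C)(C)[C:2](O)=[C:9]=O` the methylene carbon C8 of that ethyl group stands on C1, and C9 has oxygen and C2 as its remaining neighbours. As drawn, C8-C9 breaks and C8-C1 forms; C2-C1 drops to a single bond and C2-C9 rises to a double bond. The four reacting atoms C1, C2, C9 and C8 close a ring of four atoms at the transition state.

The forecaster reasoned that a migration of a saturated carbon on one side of such a frame would be disfavoured by its orbitals. It pictured the migrating fragment as an alkyl group bridging C1 and C9 that would carry diradical or zwitterionic character. The forecaster argued that a primary alkyl group should find no support from an aryl group or a heteroatom while it bridges. On the product side, the forecaster judged that giving up the conjugated ketone and enol pair for a ketene would be costly. From that cost the forecaster inferred that the saddle point should lie late. The barrier was expected to fall in the range that the forecaster assumed for forbidden alkyl shifts. For the geometry, the forecaster pictured C8 roughly midway between its two partners, and it thought that C8 should lie slightly closer to C1 than to C9.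

The geometry of the optimised saddle point comes before any energy. The vibrational analysis of this structure returns a single imaginary frequency of 731i cm-1, and the path runs in one stage. The bond to be given up starts from C8-C9 at 1.51 Å at the reactant end of the path. The saddle point then has C8-C9 at 2.10 Å at the transition state. The forecast of 2.20 Å for C8-C9 was 0.10 Å too long, which counts as a hit. The bond to be made ends as C8-C1 at 1.55 Å at the product end of the path. In the four-membered arrangement the calculation places C8-C1 at 2.26 Å at the transition state. For this distance, the forecast of 2.10 Å for C8-C1 was 0.16 Å too short. The guess that C8 would lie slightly closer to C1 than to C9 does not hold: it lies closer to C9.

How far the electronic reorganisation has come is a separate question from the distances, and it needs a convention: bond orders are Wiberg bond orders in the IAO basis and charges are IAO charges, at B3LYP-D3(BJ)/def2-SVP. The two bonds of the migrating carbon appear as C8-C9 with a bond order of 0.42 at the transition state and C8-C1 with a bond order of 0.38. The frame that C8 crosses is described by C2-C9 with a bond order of 1.42 and C2-C1 with a bond order of 1.19. Set against the bond orders at the two ends of the path, C8-C9 has covered 58% of the way to its product bond order, while C8-C1 has covered 38% of the way to its product bond order. In the average over both, the two forming and breaking bonds have made 48% of their change in bond order on average. As to where the saddle point lies along the path, the blind forecast that the transition state would be late does not hold: the saddle point is central.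

The charges on the three carbons most directly involved can be followed from the reactant to the saddle point. The migrating carbon goes from a charge of -0.27 e on C8 at the reactant end of the path to a charge of -0.33 e on C8 at the transition state. The carbon it leaves bears a charge of 0.34 e on C9 at the reactant end of the path and then a charge of 0.28 e on C9 at the transition state. The carbon that receives it bears a charge of 0.00 e on C1 at the reactant end of the path and then a charge of 0.14 e on C1 at the transition state.

The energies remain, and for them one convention applies: barriers are counted from the minimum at the reactant end of the path; unless something else is named they are given in electronic energy, in the gas phase, at M06-2X/def2-TZVP//B3LYP-D3(BJ)/def2-SVP. The two minima joined by the path are separated by a reaction energy in electronic energy between the minima at the two ends of the path at M06-2X/def2-TZVP//B3LYP-D3(BJ)/def2-SVP in the gas phase that comes to 20.0 kcal/mol. Two further functionals were applied to the same geometries. One of them yields an 89.2 kcal/mol barrier in electronic energy above the minimum at the reactant end of the path at B3LYP-D3(BJ)/def2-SVP in the gas phase. The other yields a 92.1 kcal/mol barrier in electronic energy above the minimum at the reactant end of the path at ωB97M-V/def2-TZVP//B3LYP-D3(BJ)/def2-SVP in the gas phase. The reference treatment of this discussion returns a 93.0 kcal/mol barrier in electronic energy above the minimum at the reactant end of the path at M06-2X/def2-TZVP//B3LYP-D3(BJ)/def2-SVP in the gas phase. The blind forecast of 56.0 kcal/mol for the barrier in electronic energy above the minimum at the reactant end of the path at M06-2X/def2-TZVP//B3LYP-D3(BJ)/def2-SVP in the gas phase was 37.0 kcal/mol too low.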